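Note to self: read the drawing before anything else. Start with what sits on the reacting atoms in the step as drawn: `C[C:1]1=[CH:6][CH2:4][O:7][S@:5](=O)[CH2:3]1>>C[C:1]([CH:6]=[CH2:4])=[CH2:3].O=[S:5]=[O:7]`. C1 carries a methyl group and no hydrogen, and it is the one ring carbon with a carbon substituent. That methyl group therefore stands next to C6 and next to C3. C6 carries one hydrogen and is joined to C1 by the ring's only carbon-carbon double bond. C4 and C3 are both methylene groups: C4 sits between C6 and O7, and C3 sits between C1 and S5. O7 is the ring oxygen, singly bonded to C4 and to S5. S5 bears an unlabelled oxygen outside the ring, drawn doubly bonded, and S5 is a stereocentre in the drawing of the reactant. No other group sits on the ring.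

The step drawn here, read from left to right, is a retro-hetero-Diels-Alder loss of sulfur dioxide from a sultine to a diene.

Now the bookkeeping, atom by atom. Going round the ring from C1, the atoms run C6, C4, O7, S5, C3 and back to C1. Two bonds break: C3-S5 and C4-O7. No bond forms between atoms that were unbonded in the reactant; every other change is in the order of a bond already there. C3-C1 rises to a double bond. C6-C4 rises to a double bond. O7-S5 rises to a double bond. C1-C6 drops to a single bond.

One molecule goes in and two come out. The carbon piece is a chain of C3, C1, C6 and C4 in a row, with C3 and C4 as the two methylene ends and C1 and C6 as the inner carbons. The methyl group stays on C1, C6 keeps its hydrogen, and no hydrogen moves anywhere. The other piece is sulfur dioxide: S5 keeps both of its oxygens, with O7 now doubly bonded to it, and S5 is no longer a stereocentre. The two breaking bonds, C3-S5 and C4-O7, are the ones to watch along the path. At the saddle point the reacting atoms form a ring of six atoms, and the shape is endo.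

At B3LYP-D3(BJ)/def2-SVP in the gas phase: electronic energies, counted from the minimum at the reactant end of the path; a bond's progress is the share made of its change in Wiberg bond order between the path's two ends. The barrier comes to 19.4 kcal/mol, the reaction energy to +8.8 kcal/mol. The saddle point has C3-S5 at 2.21 Å (bond order 0.45) and C4-O7 at 2.00 Å (bond order 0.38). The 63 steps of its class, computed alike, have a median of 56% for how far the two breaking bonds have come at the saddle point, and eight of ten lie between 52% and 57%; here it is 56% on the mean: this step lies at that median. Cut in two at their median reaction energy, +7.4 kcal/mol, these steps part so: the less uphill half has its saddle points at a median of 54%, the other half at 56%: in this class the bonds have come less far at the saddle points of the less uphill steps; this step is of the more uphill half. From class to class: of the 116 classes computed alike, the third whose median reaction energies are the most downhill (-107.7 kcal/mol to -31.9 kcal/mol) has its classes' saddle points at a median of 27%, the middle third 40%, the third at the uphill end (-6.0 kcal/mol to +37.8 kcal/mol) 51%; this step's class, at +7.4 kcal/mol, is of the last third; for related steps textbooks know this direction, the more downhill the earlier the saddle point, as the Hammond postulate. Eight of ten or more of the steps of this step's class keep within 4 points of its median; allow for as much on a next step of the class; less far the less uphill that next step is.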